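As drawn, the reactant `[BH3-:5][N@@H+:7](C)CC#N` has N7 bearing a methyl group, a cyanomethyl group, H7 and the boron B5, and its partner is `O=C=O`. The whole step is `C[N@@H+:7](CC#N)[BH3-:5].O=[C:4]=[O:2]>>C[N:7](CC#N)[BH2:5].O=[CH:4][OH:2]`. H7 passes from N7 to O2, H5 passes from B5 to C4, and the products are `[BH2:5][N:7](C)CC#N` and `O=[CH:4][OH:2]`. H7-O2 and H5-C4 form, and H7-N7 and B5-H5 break. The second member, `C[N@@H+:7](c1ccc(Cl)cc1)[BH3-:5].O=[C:4]=[O:2]>>C[N:7](c1ccc(Cl)cc1)[BH2:5].O=[CH:4][OH:2]`, has a 4-chlorophenyl group in place of the cyanomethyl group. The change therefore sits on N7, an atom that loses a bond, and next to B5, an atom that loses another.

The forecaster assumed that both groups would withdraw electrons from nitrogen. It reasoned that the cyanomethyl group would make the proton on N7 more acidic and would drain density from boron, and it expected these two effects to offset. The forecaster argued that the ring would accept part of the lone-pair density returning to nitrogen. It reasoned that the aryl could also lie against the carbon dioxide fragment, and that it would stabilise the developing nitrogen-boron double bond. The forecaster concluded that the 4-chlorophenyl member would have the lower barrier and guessed the size of the gap.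

Unless something else is named, barriers are counted from the separated molecules and given in electronic energy, in the gas phase, at ωB97M-V/def2-TZVP//B3LYP-D3(BJ)/def2-SVP. The blind forecast that the 4-chlorophenyl member would have the lower barrier holds: the barrier in electronic energy above the separated molecules at ωB97M-V/def2-TZVP//B3LYP-D3(BJ)/def2-SVP in the gas phase for the cyanomethyl member, 26.5 kcal/mol, is higher than that for the 4-chlorophenyl member, 23.1 kcal/mol. In the calculation, the barrier in electronic energy above the separated molecules at ωB97M-V/def2-TZVP//B3LYP-D3(BJ)/def2-SVP in the gas phase of the cyanomethyl member lies 3.4 kcal/mol above that of the 4-chlorophenyl member. As to the size of that gap, the blind forecast of 1.5 kcal/mol for the gap by which the 4-chlorophenyl member would lie below the other, both barriers taken in electronic energy above the separated molecules at ωB97M-V/def2-TZVP//B3LYP-D3(BJ)/def2-SVP in the gas phase, came out 1.9 kcal/mol too small, which counts as a hit.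

Charges are IAO charges and bond orders are Wiberg bond orders in the IAO basis, at B3LYP-D3(BJ)/def2-SVP. Each transition state now comes into view, and the transition state is central in both members. The group stands on N7. The next bond to ask about is H7-N7. H7-O2 and H7-N7 are about equally far along at the transition state of the 4-chlorophenyl member. On the boron side, at the transition state of the 4-chlorophenyl member, H7-N7 is less advanced than B5-H5. On the carbon side, at the transition state of the 4-chlorophenyl member, H5-C4 is further along than H7-N7. For the two bonds to H5, at the transition state of the 4-chlorophenyl member, B5-H5 and H5-C4 are about equally far along, and at the transition state of the cyanomethyl member, B5-H5 and H5-C4 are about equally far along. Between the members, the two members are about the same in the share of its change in bond order that H7-O2 has made, the share of its change in bond order that H5-C4 has made, the share of its change in bond order that H7-N7 has made, the share of its change in bond order that B5-H5 has made, the charge on H7, the charge on N7, the charge on H5 and the charge on C4, all at the transition state.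

The optimised structures show a charge of -0.10 e on B5 at the transition state of the cyanomethyl member, beside a charge of -0.08 e on B5 at the transition state of the 4-chlorophenyl member. The oxygen end shows a charge of -0.45 e on O2 at the transition state of the cyanomethyl member, beside a charge of -0.47 e on O2 at the transition state of the 4-chlorophenyl member. For the step as a whole, the reaction energy in electronic energy between the separate, relaxed molecules of the two sides at ωB97M-V/def2-TZVP//B3LYP-D3(BJ)/def2-SVP in the gas phase for the 4-chlorophenyl member, -1.7 kcal/mol, is lower than that for the cyanomethyl member, -0.2 kcal/mol. Finally, the barrier in electronic energy above the separated molecules at B3LYP-D3(BJ)/def2-SVP in the gas phase for the cyanomethyl member, 18.6 kcal/mol, is higher than that for the 4-chlorophenyl member, 15.3 kcal/mol.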